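Start with the bonds you have to make in `COC(=O)[c:2]1c(=O)o[cH:6][cH:9][cH:5]1.CNC(=O)[CH:3]=[CH2:1]>>CNC(=O)[C@@H:3]1[C@@H:6]2OC(=O)[C@@:2](C(=O)OC)([CH:5]=[CH:9]2)[CH2:1]1`: C2-C1 and C6-C3. As drawn, from left to right, this step is a Diels-Alder reaction of a 2-pyrone with an alkene. What are the two molecules on the left? One is the pyrone, a ring of five carbons and one oxygen. Its ring oxygen is bonded to a carbonyl carbon on one side and to C6 on the other. C2 stands next to that carbonyl carbon and bears the methyl ester group, while C6 bears one hydrogen. The other molecule is the alkene, whose double bond joins C1, a methylene end, to C3, which bears one hydrogen and a methylamide group. And what stands on the right? You get one bicyclic molecule, in which three bridges join C2 and C6. One bridge runs through C5 and C9, one through the ring carbonyl carbon and the ring oxygen, and one through C1 and C3. Which bonds do you have to break outright? You will find no pair of bonded atoms that comes apart. C1-C3 drops to a single bond. C2-C5 drops to a single bond, C9-C6 drops to a single bond, and C5-C9 rises to a double bond. What stands at the reacting atoms on the right? C2 has four carbon neighbours: C1, C5, the ester carbon and the ring carbonyl carbon. C6 has C3, C9, the ring oxygen and its hydrogen. C3 bears the methylamide group, and C1 is a methylene carbon between C2 and C3. Reaction energies are differences between the separate, relaxed molecules of the two sides; the comparison is of electronic energies in the gas phase; the geometries come from B3LYP-D3(BJ)/def2-SVP and stay the same at both levels. From M06-2X/def2-TZVP to ωB97M-V/def2-TZVP this step's reaction energy goes from -27.3 kcal/mol to -31.6 kcal/mol; that is a shift of -4.3 kcal/mol. Over 317 counted steps of this class, the same change of level shifts the reaction energy by -4.1 kcal/mol in the median, by -4.7 kcal/mol to -3.5 kcal/mol in eight of ten; this step is among those counted and lies inside that span. On a further step of the class, take 4.1 kcal/mol off its reaction energy at M06-2X/def2-TZVP to estimate the one at ωB97M-V/def2-TZVP, allowing 0.6 kcal/mol (how far that span reaches from its median); what the margin covers is the shift's spread among the counted steps, not the error of either level. Applied to this step, the rule turns -27.3 kcal/mol into -31.4 kcal/mol (less 4.1 kcal/mol); at ωB97M-V/def2-TZVP the calculation gives -31.6 kcal/mol, 0.2 kcal/mol away, inside the margin.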